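What has to be known about this step, and how much of it can the drawing settle alone? Start with the drawing: `C[Si](C)(C)C[C:4]#[N+:10][CH-:2]/[CH:5]=[CH:3]\[CH3:8]>>C[Si](C)(C)C/[CH:4]=[N:10]/[CH:2]=[CH:5]\[CH:3]=[CH2:8]`. C4 is the nitrile carbon: it carries a methylene group, and that methylene group carries the trimethylsilyl group. N10 bears a formal positive charge, and C2, bonded to it, a formal negative charge. At the other end of the chain, C8 is a methyl carbon on C3, and H8 is one of its three hydrogens. As drawn, from left to right, this step is a [1,6] shift of hydrogen from a methyl group, cis to the dipole on the far carbon of the vinyl group, to the nitrile carbon of a C-vinyl nitrile ylide, giving a 2-azatriene. The drawing fixes the bookkeeping. The H8-C8 bond breaks and H8-C4 forms. C3-C5 drops to a single bond, C4-N10 drops from a triple to a double bond, C8-C3 rises to a double bond, and C5-C2 rises to a double bond.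

The drawing leaves three things open. How high is the barrier on the way to the product? Is that height one number, or does it move with the level applied to the same structures? And where does the step end? A sceptic asks for the terms of any answer before the answer itself. The level is ωB97M-V/def2-TZVP//B3LYP-D3(BJ)/def2-SVP in the gas phase, the energies are given in electronic energy and a barrier is counted from the reactant at its lowest located minimum, unless something else is named.

On those terms, the passage of H8 from C8 to C4 faces a 13.7 kcal/mol barrier at ωB97M-V/def2-TZVP//B3LYP-D3(BJ)/def2-SVP in the gas phase, in electronic energy, above the reactant at its lowest located minimum. Is that the one height of this saddle point? Keep the structures and change the level: on the geometries optimised at B3LYP-D3(BJ)/def2-SVP, the saddle point's and those of the minima on both sides, the barrier in electronic energy above the reactant at its lowest located minimum in the gas phase comes to 11.5 kcal/mol at B3LYP-D3(BJ)/def2-SVP, 15.9 kcal/mol at B3LYP/6-31G(d), 11.5 kcal/mol at B3LYP-D3(BJ)/6-31G(d), 13.0 kcal/mol at M06-2X/6-31G(d) and 13.7 kcal/mol at ωB97M-V/def2-TZVP.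

How far does each of the others stand from the level that produced the geometries? Taking them one at a time, set against B3LYP-D3(BJ)/def2-SVP, B3LYP/6-31G(d)//B3LYP-D3(BJ)/def2-SVP raises the barrier, counted from the reactant at its lowest located minimum, by 4.4 kcal/mol; both barriers are in electronic energy in the gas phase. Then comes the second comparison: set against B3LYP-D3(BJ)/def2-SVP, B3LYP-D3(BJ)/6-31G(d)//B3LYP-D3(BJ)/def2-SVP moves the barrier, counted from the reactant at its lowest located minimum, by 0.0 kcal/mol: the two values count as about the same; both barriers are in electronic energy in the gas phase. A third comparison remains: set against B3LYP-D3(BJ)/def2-SVP, M06-2X/6-31G(d)//B3LYP-D3(BJ)/def2-SVP raises the barrier, counted from the reactant at its lowest located minimum, by 1.5 kcal/mol; both barriers are in electronic energy in the gas phase.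

One question is left: where does the step lead? The step ends with a reaction energy of -21.8 kcal/mol at ωB97M-V/def2-TZVP//B3LYP-D3(BJ)/def2-SVP in the gas phase, in electronic energy, between the minima at the two ends of the path. The step also has a reaction energy of -16.3 kcal/mol at B3LYP-D3(BJ)/def2-SVP in the gas phase, in electronic energy, between the minima at the two ends of the path.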